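Which groups sit on or next to the reacting atoms? The reaction as drawn is `C1CCN(/[C:6](=[CH:1]/[CH:4]=[CH2:2])[CH:7]=[CH2:5])C1>>C1CCN([C:6]2=[CH:7][CH2:5][CH2:2][CH:4]=[CH:1]2)C1`. In the reactant a chain of six carbons runs C2, C4, C1, C6, C7, C5, with double bonds at C2-C4, C1-C6 and C7-C5 and single bonds between them. The one substituent on that chain is a pyrrolidine, bonded through its nitrogen to C6. The pyrrolidine is a saturated five-membered ring of one nitrogen and four carbons. None of its bonds stands among those that change, and it appears unaltered on both sides of the arrow.

What do the other chain atoms carry? C2 and C5 are the two chain ends, each a methylene end with two hydrogens. C4, C1 and C7 carry one hydrogen each. C6 carries no hydrogen: its three neighbours are C1, C7 and the nitrogen. C6 stands two bonds from C5 and three bonds from C2, the two atoms that are to be joined.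

How is the chain arranged as drawn? Around the C1-C6 double bond, C4 and C7 stand on the same side, and the nitrogen stands on the side opposite C4.

What sort of step is this?

The step drawn here, read from left to right, is a 6 pi electrocyclic ring closure.

Which bonds change? One bond forms: C2-C5 joins the two methylene ends. No bond breaks as drawn. C2-C4 drops to a single bond, C1-C6 drops to a single bond, and C7-C5 drops to a single bond. C4-C1 rises to a double bond, and C6-C7 rises to a double bond.

What does the product look like? It holds one six-membered ring of carbon atoms with two double bonds in it. Going round that ring from C6, one meets C7, C5, C2, C4 and C1, and then C6 again. C6-C7 and C4-C1 are its double bonds, linked through the single bond C1-C6, and C5 and C2 are now neighbouring methylene groups. The pyrrolidine stays on C6. No hydrogen moves, and each chain atom keeps the hydrogens it carried, so the product is an isomer of the reactant.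

At B3LYP-D3(BJ)/def2-SVP in the gas phase: electronic energies, counted from the minimum at the reactant end of the path; a bond's progress is the share made of its change in Wiberg bond order between the path's two ends. The barrier comes to 19.6 kcal/mol, the reaction energy to -23.5 kcal/mol. At the saddle point C2-C5 measures 2.23 Å (bond order 0.43). At the saddle point the forming bond has come 42% of its way; its class, 174 steps computed alike, has a median of 40%, with eight of ten from 37% to 41%: this step lies at the upper edge of that span, within a point of its end. Cut in two at their median reaction energy, -22.7 kcal/mol, these steps part so: the more downhill half has its saddle points at a median of 41%, the other half at 39%: 2 points apart, the more downhill half the further along, but step by step the tie is weak (a correlation of -0.45 between reaction energy and progress; short of -0.50): in this class the two halves do not part clearly; this step is of the more downhill half. From class to class: of the 87 classes computed alike, the third whose median reaction energies are the most downhill (-107.9 kcal/mol to -31.5 kcal/mol) has its classes' saddle points at a median of 27%, the middle third 39%, the third at the uphill end (-9.5 kcal/mol to +39.7 kcal/mol) 51%; this step's class, at -22.7 kcal/mol, is of the middle third; for related steps textbooks know this direction, the more downhill the earlier the saddle point, as the Hammond postulate; inside this step's own class, as said, the halves do not show it. On a next step of this step's class allow for 3 points to either side of the class's median: eight of ten or more of its steps lie within that.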